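Exam question: along what path does the step `Clc1ccc(-c2cn[c:7]([N:9]=[N+:3]=[N-:5])[n:8]c2)cc1>>Clc1ccc(-c2cn[c:7]3[n:9][n:3][n:5][n:8]3c2)cc1` run, where does its transition state lie, and how high is its barrier?

The structures as drawn come first. C7 is a carbon of a six-membered ring that holds two nitrogens and four carbons, and it carries the azide group through N9. N8 is one of the two ring nitrogens, and it is bonded directly to C7. The azide chain and N8 are therefore neighbours on the same carbon. Along the chain, N3 is the central atom and bears the formal positive charge, while N5 is the end atom and bears the formal negative charge. On the ring carbon across from C7 sits a chlorophenyl group, with the chlorine on the phenyl ring; this group is bonded to none of the reacting atoms.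

On the product side, N5 is bonded to N8. The drawn product has a five-membered ring of four nitrogens and one carbon, fused to the six-membered ring. As drawn, from left to right, this step is an azide-tetrazole ring closure.

As drawn, one bond forms, N8-N5, and none breaks. The bond orders are of Wiberg's kind, in the IAO basis. The computed orders of C7-N9 and N3-N5 change in this step as well.

Three matters are open. What is the shape of the path? Where on it does the transition state lie? How high is the barrier, and what is the reaction energy between the two ends?

For the energies that come, energies are given in electronic energy at B3LYP-D3(BJ)/def2-SVP in the gas phase, unless something else is named, and a barrier is counted from the minimum at the reactant end of the path. As for the course of the step, the path has a single stage.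

The atoms to look at along this path are N5, the terminal nitrogen of the azide chain, and the ring nitrogen N8. 24% into the stretch of the path in which the bonds change, the electronic energy at B3LYP-D3(BJ)/def2-SVP in the gas phase stands at 22.5 kcal/mol above the minimum at the reactant end of the path; N8-N5 is 2.18 Å long (bond order 0.23).

The next thing to look for is the top of the climb. Where does the transition state lie? The transition state lies at 49% of the stretch of the path in which the bonds change. How high is the barrier? The calculation gives a 25.0 kcal/mol barrier in electronic energy above the minimum at the reactant end of the path at B3LYP-D3(BJ)/def2-SVP in the gas phase. Right beside it stands a 24.1 kcal/mol barrier in electronic energy above the minimum at the reactant end of the path at ωB97M-V/def2-TZVP//B3LYP-D3(BJ)/def2-SVP in the gas phase.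

How does the transition state stand against the changes in the bonds? Judged by how far the bond changes have come, the transition state is early. And what of the new bond N8-N5 on this stretch? N8-N5 reaches half of its change at 59% of the stretch of the path in which the bonds change.

The eye now goes back to the pair N5 and N8, on the far side of the top of the climb. 96% into the stretch of the path in which the bonds change, the electronic energy at B3LYP-D3(BJ)/def2-SVP in the gas phase stands at 11.4 kcal/mol above the minimum at the reactant end of the path; N8-N5 is 1.44 Å long (bond order 1.09). At 96% of that stretch the path is not yet at its end: the energy there lies 5.0 kcal/mol above the minimum at the product end of the path. The calculation finds a 6.4 kcal/mol reaction energy in electronic energy between the minima at the two ends of the path at B3LYP-D3(BJ)/def2-SVP in the gas phase.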